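`C[C:3](=O)[C@@:9]1(C)[CH:7]=[CH:4][C:1](c2ccc(C#N)cc2)=[CH:5]1`

What changes, bond by bond, in this substituted cyclopentadiene, and what barrier belongs to the change?

Let us take the structures slowly, starting with what sits on the atoms that react. C9 carries an acetyl group and a methyl group. Its ring neighbour C5 carries one hydrogen, and C1, the ring atom on the far side of C5, carries a para-cyanophenyl group. The reaction as drawn is `C[C:3](=O)[C@@:9]1(C)[CH:7]=[CH:4][C:1](c2ccc(C#N)cc2)=[CH:5]1>>C[C:3](=O)[C@H:5]1[C:9](C)=[CH:7][CH:4]=[C:1]1c1ccc(C#N)cc1`.

As drawn, from left to right, this step is a [1,5]-sigmatropic shift of an acyl group around a cyclopentadiene ring.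

Look at the left side of the arrow. The ring has five carbons, in the order C9, C7, C4, C1, C5, and it closes from C5 back to C9. C9 is the saturated ring atom and the stereocentre: it is bonded to C7 and C5 in the ring, and to the methyl carbon and the acetyl carbon C3 outside it. The ring double bonds are C4-C7 and C1-C5, and the single bond C1-C4 joins them. C7 and C4 each bear one hydrogen on both sides of the arrow, and the hydrogen on C5 stays on C5.

Now read the changes. C3-C9 breaks and C3-C5 forms: that is one bond lost and one new bond. The remaining four changes lie in the ring. C9-C7 rises to a double bond, and C1-C4 rises to a double bond. C5-C1 drops to a single bond, and C4-C7 drops to a single bond.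

In the product, C5 is the saturated ring atom and the stereocentre, bearing the acetyl group and its hydrogen, while C9 is now a ring alkene carbon bearing the methyl group.

Counted from the reactant at its lowest located minimum; in this class one molecule passes through the saddle point; all at B3LYP-D3(BJ)/def2-SVP in the gas phase, the geometries and harmonic frequencies too. The energy that vibrations keep at absolute zero, the zero-point energy, differs between starting point and saddle point: that difference is added. A correction of -0.8 kcal/mol leads from 17.0 kcal/mol in electronic energy to 16.2 kcal/mol with zero-point energy. 145 reactions counted for the class: a median correction of -1.0 kcal/mol, four in five between -1.5 kcal/mol and -0.8 kcal/mol. What to try on a further reaction of the class: take off 1.0 kcal/mol, allow a margin of 0.5 kcal/mol; at least four cases in five stayed inside that. Here: 17.0 kcal/mol less 1.0 kcal/mol leaves 16.0 kcal/mol, against 16.2 kcal/mol computed: 0.2 kcal/mol apart, inside the margin.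

How often such an estimate holds was counted on some computed cases of the class; for further cases it may hold less often.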